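Which bonds are made and broken in `C[B:7](C)[CH2:1]/[CH:2]=[CH:5]/c1ccccc1>>C[B:7](C)[C@H:5](c1ccccc1)[CH:2]=[CH2:1]`, and what do I allow for in its barrier?

B7-C5 has to be made, and B7-C1 has to be broken. The step drawn here, read from left to right, is a 1,3-borotropic shift of an allylboron compound. One molecule goes in and one comes out, and the two are isomers: every atom of the reactant is still there in the product. Now look at the reactant atom by atom. Boron B7 carries two methyl groups and, as its third substituent, the methylene carbon C1. C1 is joined by a single bond to C2, and C2 is joined by a double bond to C5. That double bond is drawn trans. C2 and C5 each carry one hydrogen, and C5 also carries a phenyl ring. So C1, C2 and C5 form an open chain, with boron at one end and the phenyl ring at the other. Neither molecule carries a formal charge. Along the chain, C1-C2 rises to a double bond and C2-C5 drops to a single bond. The two methyl groups stay on B7, the phenyl ring stays on C5, and no bond of the six-membered ring changes. New in the product are the B7-C5 bond and the C1-C2 double bond: C5 now bears boron, the phenyl ring, a hydrogen and C2, four different groups, and the structure is drawn with one configuration at that centre, while C1 is a terminal methylene.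

Both barriers are electronic energies in the gas phase, counted from the reactant at its lowest located minimum, on geometries from B3LYP-D3(BJ)/def2-SVP. +1.0 kcal/mol: by so much this step's barrier moves from M06-2X/def2-TZVP, 11.9 kcal/mol, to ωB97M-V/def2-TZVP, 12.9 kcal/mol. The 131 steps of its class computed alike show +1.5 kcal/mol in the median for that change, eight of ten between +1.2 kcal/mol and +1.8 kcal/mol: this step lies under the lower end of that span. The barrier at M06-2X/def2-TZVP with the class's median added came within 0.3 kcal/mol of the barrier at ωB97M-V/def2-TZVP in eight of ten or more of these steps: allow for as much on a next step of the class. For this step the sum did not come within the allowance: 13.4 kcal/mol, 0.5 kcal/mol from its barrier at ωB97M-V/def2-TZVP; without the median added the miss is 1.0 kcal/mol; this step is one of the 131 steps counted.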